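`C[C:3]#[CH:1].C1CCC([S:6][OH:4])C1>>C/[CH:3]=[CH:1]/[S@:6](C1CCCC1)=[O:4]`

`C[C:3]#[CH:1].COc1ccc([S:6][OH:4])cc1>>COc1ccc([S@@:6](/[CH:1]=[CH:3]/C)=[O:4])cc1`

The pair shown is made of two reactions of a single class: from left to right as drawn, a syn addition of a sulfenic acid to an alkyne over five centres, giving the vinyl sulfoxide each time.

One group is changed between the two structures: the group on S6 is a cyclopentyl ring in the cyclopentyl member and a 4-methoxyphenyl ring in the 4-methoxyphenyl member. The left-hand side of each reaction holds two molecules: the alkyne, with a triple bond C3-C1, a methyl group on C3 and a hydrogen on C1, and the sulfenic acid, in which S6 carries O4 and O4 carries H4. The right-hand side of each holds one molecule, the vinyl sulfoxide. In both members the right-hand side has two bonds that the left-hand side lacks: C1-S6 and C3-H4. The bond O4-H4 is gone. C3-C1 is drawn triple on the left-hand side and double on the right-hand side, and the sulfur-oxygen bond is drawn single on the left-hand side and double on the right-hand side. The methyl group on C3 and S6 on C1 are drawn trans across C3-C1. The changed group sits directly on S6, one of the atoms whose bonds change, on both sides of each reaction. In the 4-methoxyphenyl member the methoxy group stands further off, on the ring carbon para to the one bonded to S6.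

Reaction energies are ranked with their signs, the more negative being the lower, and not ranked at 1.0 kcal/mol or less apart; the four reaction energies are electronic energies, computed at B3LYP-D3(BJ)/def2-SVP; a reaction energy is, for both members, the difference between the separate, relaxed molecules of the two sides, left-hand side subtracted from right-hand side; the four numbers rest on the structures optimised in the gas phase.

The cyclopentyl member's reaction energy in the gas phase amounts to -27.7 kcal/mol, the 4-methoxyphenyl member's to -24.3 kcal/mol, so that the cyclopentyl member lies 3.4 kcal/mol lower.

For the reaction energy in a conductor-like polarizable continuum model of toluene the calculation returns -26.9 kcal/mol for the cyclopentyl member and -23.5 kcal/mol for the 4-methoxyphenyl member, so that the cyclopentyl member lies 3.4 kcal/mol lower.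

The 4-methoxyphenyl member's reaction energy less the cyclopentyl member's equals the energy of an exchange on paper, in which the 4-methoxyphenyl member's reaction runs forwards and the cyclopentyl member's backwards.

The shifts from the gas phase to the conductor-like model of toluene are +0.8 kcal/mol (the cyclopentyl member) and +0.8 kcal/mol (the 4-methoxyphenyl member); the difference is +3.4 kcal/mol both times: unchanged to the tenth.

In this class, where 217 pairs of 172 reactions are counted, a reaction energy shifts by 0.5 kcal/mol in the median, a difference by 0.3 kcal/mol (sizes only); eight in ten differences change by 0.5 kcal/mol at most; of 144 pairs with a lower member in the gas phase, that member is still the lower in the conductor-like model of toluene in 137, the other one in none, and the call is too close in 7; that count includes this pair.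

Looking ahead to the next pair of this class, estimate the difference in the conductor-like model of toluene by the one in the gas phase; eight times out of ten the two lie within 0.5 kcal/mol; in 137 of the 144 ranked pairs the lower member stays the same; for a single reaction energy the median shift is 0.5 kcal/mol, above the difference's 0.3 kcal/mol yet under two times that; agreement between the two settings is counted; the accuracy of the continuum model is a separate matter.

In this pair the difference is the same to the tenth at both settings, within the rule's 0.5 kcal/mol; and the cyclopentyl member keeps the lower reaction energy from the gas phase to the conductor-like model of toluene.

How often such an estimate holds was counted on some computed cases of the class; for further cases it may hold less often.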